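`O=[S:1]1(=O)[CH2:8][CH:9]=[C:2](c2ncco2)[C@@H:3]1c1ccccc1`

Which bonds have to break here? C8-S1 and C3-S1, the two bonds that hold the sulfur in its ring, and you can read both off the reaction as drawn: `O=[S:1]1(=O)[CH2:8][CH:9]=[C:2](c2ncco2)[C@@H:3]1c1ccccc1>>O=[S:1]=O.c1ccc(/[CH:3]=[C:2](/c2ncco2)[CH:9]=[CH2:8])cc1`. The step drawn here, read from left to right, is a cheletropic loss of sulfur dioxide from a 3-sulfolene to a diene.

Start on the left. What is the reactant? It is a five-membered ring of S1, C8, C9, C2 and C3, with two oxygens doubly bonded to S1 and a double bond between C9 and C2. C8 is a methylene carbon with two hydrogens, and C9 carries one hydrogen. C2 carries an oxazole ring, attached through the ring carbon that lies between the oxygen and the nitrogen of the oxazole. C3 carries one hydrogen and a phenyl ring, and it is a stereocentre, drawn with one definite configuration.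

Now the right. What stands there? You see two separate molecules. One is sulfur dioxide: S1 with its two oxygens and no bond to carbon. The other is an open chain of four carbons, C8, C9, C2 and C3. Does any bond join atoms that were apart on the left? None does; the double bonds of the chain are what is new. C8-C9 rises to a double bond, and C8 is now the methylene end of the chain. C9-C2 drops to a single bond. C2-C3 rises to a double bond, and C3 is no longer a stereocentre. How is that double bond drawn? The phenyl ring on C3 and the oxazole ring on C2 stand on opposite sides of it.

Both levels are run on one set of geometries, from B3LYP-D3(BJ)/def2-SVP; the energies are electronic, in the gas phase; a reaction energy is the difference between the separate, relaxed molecules of the two sides. From B3LYP/def2-SVP to B3LYP-D3(BJ)/def2-SVP this step's reaction energy goes from -0.1 kcal/mol to 9.2 kcal/mol; the shift is +9.3 kcal/mol; so the reaction energy changes sign with the level. For this class (493 counted steps), the shift has a median of +7.6 kcal/mol, eight of ten from +6.3 kcal/mol to +10.1 kcal/mol; this step, one of those counted, lies inside that span. As to a further step of the class, the estimate of the reaction energy at B3LYP-D3(BJ)/def2-SVP is the value at B3LYP/def2-SVP plus 7.6 kcal/mol; 2.5 kcal/mol is the margin (how far that span reaches from its median); the margin tells how well the one level can stand in for the other in this class, not how accurate either is. Worked on this step, -0.1 kcal/mol plus 7.6 kcal/mol makes 7.5 kcal/mol; the calculation at B3LYP-D3(BJ)/def2-SVP has 9.2 kcal/mol, 1.7 kcal/mol away, inside the margin. On the same geometries the more reliable ωB97M-V/def2-TZVP gives this step a reaction energy of +18.6 kcal/mol.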